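Question: for the step `C[C@@:3]1(c2ccccn2)[CH:7]=[CH:6][CH2:9][S:1]1(=O)=O>>C/[C:3](c1ccccn1)=[CH:7]/[CH:6]=[CH2:9].O=[S:1]=O`, how high is the barrier, how long are the two carbon-sulfur bonds at the transition state, and what kind of transition state is it?

The forecaster thought that the five-membered ring would shed sulfur dioxide in a single motion, with both carbon-sulfur bonds stretching together and the two carbons once bound to sulfur joining the former double bond to make a conjugated diene. C3 carries a methyl group and a pyridyl ring besides S1 and C7, while C9 is a methylene end. The forecaster reasoned that the two ends would not behave alike. The forecaster expected the pyridyl ring and the methyl group to stabilise the radical or allylic character developing at C3, so the bond from C3 to sulfur should be the weaker one. C3-S1 should then stand noticeably longer than C9-S1 at the transition state, and C9-S1 should stay nearer its starting length. For the barrier, the forecaster reasoned from the unsubstituted ring of this type. The aryl-bearing carbon should lower that barrier a little by stabilising the more advanced cleavage, and the conjugation of the product diene with the pyridyl ring should help as well. The forecaster assumed an uphill electronic reaction energy, which should keep the transition state from being very early. The forecaster judged the transition state central, since both bonds should be stretched substantially while the ring should still be far from open and the diene not yet planar.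

The step drawn here, read from left to right, is a cheletropic loss of sulfur dioxide from a 3-sulfolene to a diene. Read off the drawn structures, C3-S1 and C9-S1 break, C3-C7 rises to a double bond, C6-C9 rises to a double bond, C7-C6 drops to a single bond, and S1 leaves with its two oxygens. Along the path the bonds change in one stage.

The carbon-sulfur bonds start from C3-S1 at 1.91 Å at the reactant end of the path and C9-S1 at 1.84 Å. The computed geometry then has C3-S1 at 2.50 Å at the transition state. The forecast of 2.62 Å for C3-S1 is 0.12 Å longer than the calculated value and counts as a hit. The partner bond on the methylene side appears with C9-S1 at 2.25 Å. The forecast of 2.32 Å for C9-S1 is 0.07 Å longer than the calculated value and counts as a hit.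

For the energies that follow, unless something else is named, an energy here is an electronic energy at ωB97M-V/def2-TZVP on geometries from B3LYP-D3(BJ)/def2-SVP in the gas phase, and a barrier is counted from the minimum at the reactant end of the path. The calculation yields a reaction energy in electronic energy between the minima at the two ends of the path at ωB97M-V/def2-TZVP//B3LYP-D3(BJ)/def2-SVP in the gas phase that comes to 7.3 kcal/mol. As for the climb, keeping the structures of the saddle point and of the minima on both sides as B3LYP-D3(BJ)/def2-SVP gave them, the barrier in electronic energy above the minimum at the reactant end of the path in the gas phase is 18.4 kcal/mol at B3LYP-D3(BJ)/def2-SVP, 29.8 kcal/mol at M06-2X/def2-TZVP, 29.7 kcal/mol at PBE0-D3(BJ)/def2-TZVP, 27.5 kcal/mol at ωB97X-D/def2-SVP and 32.4 kcal/mol at ωB97M-V/def2-TZVP. The blind forecast of 31.0 kcal/mol for the barrier in electronic energy above the minimum at the reactant end of the path at ωB97M-V/def2-TZVP//B3LYP-D3(BJ)/def2-SVP in the gas phase lies 1.4 kcal/mol under the calculated value and counts as a hit.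

The look of the transition state is the remaining question. By bond order is meant the Wiberg bond order in the IAO basis, by charge the IAO charge, at B3LYP-D3(BJ)/def2-SVP. The two bonds to sulfur stand at a C3-S1 bond order of 0.23 at the transition state and a C9-S1 bond order of 0.38. The carbon chain shows a C3-C7 bond order of 1.34, a C6-C9 bond order of 1.35 and a C7-C6 bond order of 1.51. The sulfur atom carries 1.87 e on S1 at the reactant end of the path and then 1.49 e on S1 at the transition state. The quaternary carbon carries -0.14 e on C3 at the reactant end of the path and then 0.01 e on C3 at the transition state. How far have the bonds to sulfur come? C3-S1 has covered 65% of the way to its product bond order, and C9-S1 has covered 50% of the way to its product bond order. On average the two breaking bonds stand at 57% of their change in bond order. The saddle point has a synchronicity of 0.86 at the transition state. The blind forecast that the transition state would be central holds: this is a central transition state.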